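What sits on the reacting atoms of this step? You can read that straight off the drawing: `O=[c:4]1[o:6][n:8][c:9](-[c:3]2ccc(Cl)s2)[o:5]1>>O=[C:4]=[O:6].Clc1cc[c:3]([N:8]=[C:9]=[O:5])s1`. As drawn, from left to right, this step is a loss of carbon dioxide from a dioxazolone to an isocyanate (the Lossen type). On the left you have one molecule with two five-membered rings, a dioxazolone and a thiophene, joined by a single carbon-carbon bond. Take the dioxazolone: its ring runs C4, O6, N8, C9, O5 and back to C4. C4 carries a carbonyl oxygen outside the ring and is bonded to the ring oxygens O6 and O5. C9 carries the thiophene through C3, a ring carbon next to sulfur, and the chlorine sits on the other carbon next to sulfur. And on the right? You get two molecules. One is carbon dioxide, made of C4, O6 and the carbonyl oxygen. The other is the chlorothiophene with an isocyanate group on C3, where N8 is double-bonded to C9 and C9 to O5. Which bonds are new? You find one: C3-N8 forms. Which are gone? You count three: C3-C9, N8-O6 and C4-O5 break. C9-O5 and O6-C4 each rise to a double bond. The geometries come from B3LYP-D3(BJ)/def2-SVP and stay the same at both levels; by reaction energy is meant the difference between the separate, relaxed molecules of the two sides; the comparison is of electronic energies in the gas phase. The reaction energy of this step is -39.3 kcal/mol at B3LYP-D3(BJ)/def2-SVP, -42.6 kcal/mol at B3LYP-D3(BJ)/def2-TZVP; the shift is -3.3 kcal/mol. In this class, with 256 steps counted, the shift has its median at -3.9 kcal/mol; -4.5 kcal/mol to -3.5 kcal/mol holds eight of ten; this step is among those counted and lies over that span. For a further step of this class, the class's rule gives that step's reaction energy at B3LYP-D3(BJ)/def2-TZVP as the one at B3LYP-D3(BJ)/def2-SVP less 3.9 kcal/mol, give or take 0.6 kcal/mol (how far that span reaches from its median); the margin tells how well the one level can stand in for the other in this class, not how accurate either is. Worked on this step, -39.3 kcal/mol less 3.9 kcal/mol makes -43.2 kcal/mol, against -42.6 kcal/mol at B3LYP-D3(BJ)/def2-TZVP; the two values lie 0.6 kcal/mol apart, inside the margin; a step beyond the span's end nearer the median can still lie inside the margin, which is the span's longer side.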